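Let us put the step on the board and read it slowly: `[CH:5]#[N+:6][NH-:8].Fc1ccccc1[C:4]#[CH:7]>>Fc1ccccc1-[c:4]1[cH:5][n:6][nH:8][cH:7]1`

We start on the left with `[CH:5]#[N+:6][NH-:8]`. C5 carries one hydrogen and is triply bonded to N6. N6 bears the formal positive charge, and its neighbour N8 bears the formal negative charge along with one hydrogen. Now the other partner, `[CH:7]#[C:4]c1ccccc1F`. C7 is the terminal alkyne carbon and carries a hydrogen. C4, at the other end of the triple bond, carries the fluorophenyl group, and the fluorine stands on the ring carbon next to the one attached to C4.

The step drawn here, read from left to right, is a 1,3-dipolar cycloaddition of a nitrile imine to an alkyne.

Two bonds form, C5-C4 and N8-C7. On the right we find `Fc1ccccc1-[c:4]1[cH:5][n:6][nH:8][cH:7]1`, a five-membered ring with the fluorophenyl group on C4. The hydrogens on C5, C7 and N8 are all still on those same atoms in the drawing, so no hydrogen moves. C5-N6 and C4-C7 are both triple bonds on the left and ring bonds on the right.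

Two matters stay open for us: where the transition state lies on the path, and how high it stands. We also want to know how far the bond changes have come when the path reaches it.

Before we follow the path, we fix our terms. For everything below, the level is B3LYP-D3(BJ)/def2-SVP in the gas phase, the energies are given in electronic energy and a barrier is counted from the complex of the two partners, unless something else is named. In the same way, by bond order is meant the Wiberg bond order in the IAO basis, by charge the IAO charge.

Our eyes go to the atom pairs C5-C4 and N8-C7, where the point at 3% of the stretch of the path in which the bonds change has an electronic energy at B3LYP-D3(BJ)/def2-SVP in the gas phase of 9.9 kcal/mol above the complex of the two partners, with 2.62 Å for C5-C4 (bond order 0.07), 2.54 Å for N8-C7 (0.09).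

Where does the transition state lie? The transition state comes at 24% of the stretch of the path in which the bonds change.

How high does it stand? The climb comes out as a 13.3 kcal/mol barrier in electronic energy above the complex of the two partners at B3LYP-D3(BJ)/def2-SVP in the gas phase. Right beside it we place a 14.1 kcal/mol barrier in electronic energy above the complex of the two partners at ωB97M-V/def2-TZVP//B3LYP-D3(BJ)/def2-SVP in the gas phase.

And how far have the bond changes come at that saddle point? Judged by how far the bond changes have come at the transition state, 17% on average (under 40% early, over 60% late), the transition state is early; the per cent of the stretch says where it lies on the way, which is another measure.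

As for the shape of the whole profile, the path runs in one stage.

Now we return to the pair C5-C4 and N8-C7, where the point at 76% of the stretch of the path in which the bonds change has an electronic energy at B3LYP-D3(BJ)/def2-SVP in the gas phase of 48.5 kcal/mol below the complex of the two partners, with 1.69 Å for C5-C4 (bond order 0.98), 1.74 Å for N8-C7 (0.95).

From here, the path goes on beyond the point at 76% of that stretch: the energy there is still 55.0 kcal/mol above the minimum at the product end of the path. For the step as a whole the calculation gives a reaction energy that comes to -103.5 kcal/mol in electronic energy between the minima at the two ends of the path at B3LYP-D3(BJ)/def2-SVP in the gas phase.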